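A forecaster looking at this step had the structures in view, along with the bonds that change, the level of theory and the medium. It could see no computed energy, no computed length and no charge. The present discussion concerns this one path and goes no further than that path.

The step as drawn is `C[N:4]=[N+:9]=[N-:3].C1COC(C[C:7]#[CH:2])O1>>C[n:4]1[n:9][n:3][cH:2][c:7]1CC1OCCO1`.

The step drawn here, read from left to right, is a 1,3-dipolar cycloaddition of an azide to an alkyne.

Partner A is `C[N:4]=[N+:9]=[N-:3]`, which bears N3, N4 and N9, and partner B is `[CH:2]#[C:7]CC1OCCO1`, which bears C2 and C7.

The structures can be read directly. A methyl group is attached to N4, and N4, N9 and N3 form a chain of three nitrogens that ends at N3. The triple bond of the other molecule joins the terminal carbon C2 to C7, and C7 bears a side chain that leads through one methylene group to a five-membered ring with two oxygens. Two bonds form, N4-C7 and N3-C2, so N4, N9, N3, C2 and C7 close a five-membered ring. In the product the methyl-bearing N4 is therefore a ring neighbour of the side-chain-bearing C7.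

The forecaster reasoned that the chain on C7 and the methyl group on N4 offered no conjugating or withdrawing group. It concluded that the frontier orbitals would be poorly matched. It expected a free-energy barrier above the complex of the two partners that would pay for this mismatch. The forecaster pictured N3 as the more reactive end of the dipole and C2 as the more accessible end of the triple bond. It expected N3-C2 to be the shorter contact at the transition state. It also expected the methyl group and the side chain to hold N4 and C7 apart, which would leave N4-C7 the longer contact. The forecaster reasoned that both distances would stay long and that the triple bond would have started to bend. It expected a strongly exergonic step as well. It concluded that the transition state would be central.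

The first question for the calculation concerns the course of the path. Along the path the bonds change in one stage.

The optimised saddle point has N4-C7 measuring 2.24 Å at the transition state.

The forecast of 2.30 Å for N4-C7 turned out 0.06 Å too long, which counts as a hit.

The second forming bond appears in the same structure with N3-C2 measuring 2.14 Å.

The forecast of 2.13 Å for N3-C2 turned out 0.01 Å too short, which counts as a hit.

The ring of the product has N4-C7 measuring 1.36 Å at the product end of the path and N3-C2 measuring 1.36 Å.

Distances alone leave open how far the electrons have reorganised, and bond orders address that question. The charges are IAO charges and the bond orders are of Wiberg's kind, in the IAO basis, at B3LYP-D3(BJ)/def2-SVP.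

The saddle point carries a bond order of 0.25 for N4-C7 at the transition state and a bond order of 0.32 for N3-C2.

The bonds inherited from the two partners stand at a bond order of 1.48 for N4-N9, a bond order of 2.08 for N9-N3 and a bond order of 2.54 for C7-C2.

N4-C7 has made 20% of its change in bond order, and N3-C2 has made 23% of its change in bond order.

The two forming bonds have made 21% of their change in bond order on average, and the structure has a synchronicity of 0.92 at the transition state.

The blind forecast that the transition state would be central does not hold: the saddle point is early.

Charge is the next matter at this point of the path. Partner A has taken up 0.03 e of charge at the transition state, and partner B has given up 0.03 e of charge at the transition state.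

N4 passes from a charge of -0.29 e on N4 at the reactant end of the path to a charge of -0.21 e on N4 at the transition state.

N3 passes from a charge of -0.21 e on N3 at the reactant end of the path to a charge of -0.18 e on N3 at the transition state.

The energies remain. For these, here the level is ωB97M-V/def2-TZVP//B3LYP-D3(BJ)/def2-SVP in the gas phase, energies are told in free energy (harmonic, 1 M) and a barrier is measured from the complex of the two partners, save where something else is named.

Between the two ends of the path the calculation places a -64.7 kcal/mol reaction energy at ωB97M-V/def2-TZVP//B3LYP-D3(BJ)/def2-SVP in the gas phase, in free energy (harmonic, 1 M), between the minima at the two ends of the path.

The cost of reaching the saddle point can be divided between the partners: the electronic distortion energy of partner A at B3LYP-D3(BJ)/def2-SVP in the gas phase, 18.3 kcal/mol, is larger than that of partner B, 8.5 kcal/mol.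

The 18.3 kcal/mol of electronic energy to distort partner A, the 8.5 kcal/mol of electronic energy to distort partner B and the electronic interaction energy of -14.8 kcal/mol between them add up to the barrier of 12.0 kcal/mol in electronic energy above the separated molecules at B3LYP-D3(BJ)/def2-SVP in the gas phase.

For the climb from the complex, the computed value is a 26.4 kcal/mol barrier at ωB97M-V/def2-TZVP//B3LYP-D3(BJ)/def2-SVP in the gas phase, in free energy (harmonic, 1 M), above the complex of the two partners.

The blind forecast of 28.5 kcal/mol for the barrier in free energy (harmonic, 1 M) above the complex of the two partners at ωB97M-V/def2-TZVP//B3LYP-D3(BJ)/def2-SVP in the gas phase turned out 2.1 kcal/mol too high.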